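`Cl[C:1]#[N+:7][O-:8].C[C:9](C)=[N:4]CC#N`

We begin with the ring of five atoms in which the bonds change: C1, N7, O8, C9 and N4. Here is the step as we draw it on the board: `Cl[C:1]#[N+:7][O-:8].C[C:9](C)=[N:4]CC#N>>C[C:9]1(C)[O:8][N:7]=[C:1](Cl)[N:4]1CC#N`. The step drawn here, read from left to right, is a 1,3-dipolar cycloaddition of a nitrile oxide to an imine. Partner A is `[O-:8][N+:7]#[C:1]Cl`, which bears C1, N7 and O8, and partner B is `C[C:9](C)=[N:4]CC#N`, which bears N4 and C9.

Let us walk through partner A. C1 carries the chlorine and is drawn with a triple bond to N7, which bears a formal positive charge, and O8 bears the formal negative charge. In partner B, C9 carries two methyl groups and is double-bonded to N4, and N4 carries a methylene group bearing the cyano group. That side chain stays outside the ring.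

On the right of the arrow, C1-N4 and O8-C9 are new bonds, N4-C9 drops to a single bond, and C1-N7 is drawn double. This leaves us with open questions on the board. Do the two new bonds grow at one pace, or does one run ahead? Which partner hands electrons to the other? How high is the barrier, and where does the step end?

We go to the saddle point. How long are the two new contacts there? The optimised structure has 2.09 Å for C1-N4 and 2.52 Å for O8-C9 at the transition state. Charges are IAO charges and bond orders are Wiberg bond orders in the IAO basis, at B3LYP-D3(BJ)/def2-SVP.

How much bonding do those distances carry? The bond order of C1-N4 at the transition state, 0.28, is larger than that of O8-C9, 0.13. Measured against the whole journey, C1-N4 has covered 26% of the way to its product bond order at the transition state, and O8-C9 has covered 14% of the way to its product bond order. Along the path O8-C9 lags behind C1-N4. Among the bonds already drawn in the reactants, we find C1-N7 with a bond order of 2.06 at the transition state, N4-C9 with a bond order of 1.67 and O8-N7 with a bond order of 1.37.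

Where does this place the saddle point between the two ends of the path? This is an early transition state, and the path has a single stage.

Which way does charge move? Partner B has given up 0.11 e of charge at the transition state, and partner A has taken up 0.11 e of charge at the transition state.

Now we can turn to energies. Energies are given in free energy (harmonic, 1 atm) at PBE0-D3(BJ)/def2-TZVP//B3LYP-D3(BJ)/def2-SVP in the gas phase, unless something else is named, and a barrier is counted from the complex of the two partners. For the climb itself, the calculation gives a barrier in free energy (harmonic, 1 atm) above the complex of the two partners at PBE0-D3(BJ)/def2-TZVP//B3LYP-D3(BJ)/def2-SVP in the gas phase that comes to 14.8 kcal/mol.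

What does it cost to bend each partner into shape? The electronic distortion energy of partner B at B3LYP-D3(BJ)/def2-SVP in the gas phase, 1.7 kcal/mol, is smaller than that of partner A, 14.5 kcal/mol. Between the two bent partners we then have an electronic interaction energy of -14.1 kcal/mol between the two distorted partners at the transition state at B3LYP-D3(BJ)/def2-SVP in the gas phase.

And where does the step end, once the ring is closed? Our last entry on the board is a reaction energy in free energy (harmonic, 1 atm) between the minima at the two ends of the path at PBE0-D3(BJ)/def2-TZVP//B3LYP-D3(BJ)/def2-SVP in the gas phase that comes to -38.9 kcal/mol.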